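I start with the groups beside the moving ring, and I want them in view: `c1(C)c(-c2n[c:3]3c(ncc(Cl)[c:8]3[N:5]3[CH2:9][C@@H:6]([CH2:4]N(S(C)(=O)=O)C)[CH2:7][CH2:1][CH2:2]3)[nH]2)cn(n1)C`. N5 is bonded to C2, C9 and C8. C8 belongs to a fused aromatic system, an imidazole joined to a pyridine. On its ring, C8 sits between C3, a fusion carbon, and a carbon that bears chlorine. Further out, the imidazole carries a pyrazole with methyl groups. I set that part aside for now. C6 is the stereocentre, and it carries C4. C4 is a methylene group leading to a nitrogen with a methyl group and a methylsulfonyl group. A neural network potential named OrbMol v2 yielded both energies and geometries. Now I turn to the saturated ring, C2-C1-C7-C6-C9-N5. C2, C1, C7 and C9 are plain methylene groups, and they carry hydrogen alone. The step is a piperidine ring leaving its chair.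

The drawing leaves several things open, and I write them down. Where does C4 sit on C6 at the start? What shape does the ring reach at the end of the step? Does N5 stay pyramidal, or does it open out on the way? Does the aromatic system stay still about its bond to N5, or does it join in? What does the step cost in energy?

I take the shape at the start. In the chair, C4 on C6 is equatorial. The two minima are a chair and a boat-like form. The inverted chair lies beyond this step and was not calculated. Next I follow N5 along the path. The total of the bond angles around N5 is about 345° in the chair, 356° at the transition state and about 350° in the boat-like form. Then I look at the aromatic system on N5. A turn about C8-N5 comes with the motion. At the transition state the tilt about C8-N5, counted from flat, comes to about 15°. The potential imitates ωB97M-V in def2-TZVPD. That leaves my last question, the energy. Energies are gas-phase electronic energy, counted from the starting minimum. The path gives an 11.6 kcal/mol barrier. The path was traced from one initial conformer. The second minimum sits 5.2 kcal/mol above the first, and I note 6.4 kcal/mol for the reverse step.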